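`CC[N:1]=[N+:5]=[N-:2].CO[C:3]1=[CH:4]CCC1=O>>CC[N:1]1[N:5]=[N:2][C@:3]2(OC)C(=O)CC[C@H:4]12`

`C=C[N:1]=[N+:5]=[N-:2].CO[C:3]1=[CH:4]CCC1=O>>C=C[N:1]1[N:5]=[N:2][C@@:3]2(OC)C(=O)CC[C@@H:4]12`

The pair shown is made of two reactions of a single class: each time, from left to right as drawn, a 1,3-dipolar cycloaddition of an azide to an alkene.

Common to the ethyl member and the vinyl member is the alkene `CO[C:3]1=[CH:4]CCC1=O`, a five-membered carbocycle in which C3 and C4 are joined by the ring's double bond. C3 carries a methoxy group and is bonded to the ring's ketone carbon; C4 carries one hydrogen. Beside it on the left-hand side of each reaction stands an organic azide, a chain of N1, N5 and N2 with a positive formal charge on N5 and a negative one on N2: `CC[N:1]=[N+:5]=[N-:2]` in the ethyl member, `C=C[N:1]=[N+:5]=[N-:2]` in the vinyl member. The right-hand side of each reaction is a single molecule, `CC[N:1]1[N:5]=[N:2][C@:3]2(OC)C(=O)CC[C@H:4]12` in the ethyl member and `C=C[N:1]1[N:5]=[N:2][C@@:3]2(OC)C(=O)CC[C@@H:4]12` in the vinyl member, with a new five-membered ring of N1, N5, N2, C3 and C4 fused to the carbocycle along C4-C3. Two new bonds appear there: N1-C4 forms, and N2-C3 forms. N1-N5 drops to a single bond, and C4-C3 drops to a single bond; the formal charges are gone. The one group changed from member to member is the group on N1: ethyl in the ethyl member, vinyl in the vinyl member. On both sides of each reaction it sits on N1 itself, an atom whose bonds change.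

Reaction energies are ranked with their signs, the more negative being the lower, and not ranked at 1.0 kcal/mol or less apart; either member's reaction energy is a difference between the separate, relaxed molecules of the two sides: right-hand side less left-hand side; reactants and products keep their gas-phase structures, and the solvent model is applied to these in a single-point calculation; the level B3LYP-D3(BJ)/def2-SVP and electronic energy are common to the four reaction energies.

In the gas phase the reaction energy of the ethyl member is -22.6 kcal/mol and that of the vinyl member -24.1 kcal/mol: the vinyl member is lower in reaction energy by 1.5 kcal/mol.

For the reaction energy in a conductor-like polarizable continuum model of acetonitrile the calculation returns -21.2 kcal/mol for the ethyl member and -22.6 kcal/mol for the vinyl member; the vinyl member's reaction energy is the lower of the two, by 1.4 kcal/mol.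

Run the vinyl member's reaction forwards and the ethyl member's backwards, on paper: the energy of that exchange is the vinyl member's reaction energy less the ethyl member's.

As the medium changes, the ethyl member's reaction energy shifts by +1.4 kcal/mol, the vinyl member's by +1.5 kcal/mol: the difference goes from -1.5 kcal/mol to -1.4 kcal/mol, a change of 0.1 kcal/mol.

Within the class (837 counted pairs from 758 reactions), one reaction energy shifts by 1.0 kcal/mol and a pair's difference by 0.5 kcal/mol (median sizes); in eight pairs out of ten the difference changes by 1.3 kcal/mol at most; 574 pairs can be ranked in the gas phase, and in the conductor-like model of acetonitrile the ranking is unchanged in 505, reversed in 8 and lost, as too close, in 61; this pair was itself counted for the class.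

For one more pair from the class, carry the difference in the gas phase over unchanged; eight times out of ten the difference in the conductor-like model of acetonitrile lies within 1.3 kcal/mol of that; of the 574 ranked pairs the ranking survives in 505; a difference changes by 0.5 kcal/mol in the median, a reaction energy on its own shifts by 1.0 kcal/mol: at least twice as much; the 1.3 kcal/mol reflects how the differences scatter, not how accurate the continuum model is.

Held against that rule, this pair's difference changes by 0.1 kcal/mol, within the rule's 1.3 kcal/mol; the vinyl member stays the lower member, in the gas phase and in the conductor-like model of acetonitrile.

How often such an estimate holds was counted on some computed cases of the class; for further cases it may hold less often.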